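What is the barrier to the step `CC(C)C[C:8]([C:5](C)=[C:9](C)[CH3:2])=[O:4]>>CC(C)C/[C:8](=[C:5](\C)[C:9](C)=[CH2:2])[OH:4]`, and how far does its value differ from one level of theory to the next?

H2-O4 forms and H2-C2 breaks: the hydrogen H2 leaves the methyl carbon C2 and ends on the carbonyl oxygen O4. Three carbons lie between these two atoms' bonds to the rest of the chain, and the drawn bonds along C2, C9, C5, C8 and O4 change with the shift. C2-C9 rises to a double bond. C5-C8 rises to a double bond. C9-C5 drops to a single bond. C8-O4 drops to a single bond. In the reactant, C8 carries the branched alkyl chain, C5 bears one methyl group and C9 bears two, of which one is C2. The step drawn here, read from left to right, is a [1,5] sigmatropic shift of hydrogen from a methyl group, cis to the carbonyl group, to the oxygen of an enone or enal, giving a dienol.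

The saddle point and the minima on both sides were optimised at B3LYP-D3(BJ)/def2-SVP, in the gas phase. Every other level in this answer is a single point on those geometries. Two questions are open: how high is the saddle point above the reactant, and what energy separates the reactant from the product?

For the energies below, what follows is electronic energy at B3LYP-D3(BJ)/def2-SVP in the gas phase, with each barrier counted from the reactant at its lowest located minimum, wherever nothing else is named. The shift of H2 from C2 to O4 meets a barrier of 26.5 kcal/mol in electronic energy above the reactant at its lowest located minimum at B3LYP-D3(BJ)/def2-SVP in the gas phase. Between the two ends of the step lies a reaction energy that comes to 10.6 kcal/mol in electronic energy between the reactant and the product, each at its lowest located minimum at B3LYP-D3(BJ)/def2-SVP in the gas phase.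

B3LYP/def2-SVP comes next, the level with the dispersion term left off. This single point has a barrier of 27.2 kcal/mol in electronic energy above the reactant at its lowest located minimum at B3LYP/def2-SVP//B3LYP-D3(BJ)/def2-SVP in the gas phase. What does the dispersion term do to that number? At B3LYP-D3(BJ)/def2-SVP, in electronic energy, the D3(BJ) dispersion term moves the barrier, counted from the reactant at its lowest located minimum, by 0.7 kcal/mol: the two values count as about the same. For the two minima, the calculation has a reaction energy that comes to 11.7 kcal/mol in electronic energy between the reactant and the product, each at its lowest located minimum at B3LYP/def2-SVP//B3LYP-D3(BJ)/def2-SVP in the gas phase.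

A change of basis set brings a barrier of 30.6 kcal/mol in electronic energy above the reactant at its lowest located minimum at B3LYP/6-31G(d)//B3LYP-D3(BJ)/def2-SVP in the gas phase. Set against B3LYP-D3(BJ)/def2-SVP, B3LYP/6-31G(d)//B3LYP-D3(BJ)/def2-SVP raises the barrier, counted from the reactant at its lowest located minimum, by 4.1 kcal/mol; both barriers are in electronic energy in the gas phase. Beside it stands a reaction energy that comes to 15.5 kcal/mol in electronic energy between the reactant and the product, each at its lowest located minimum at B3LYP/6-31G(d)//B3LYP-D3(BJ)/def2-SVP in the gas phase.

A change of functional on the same structures yields a barrier of 31.8 kcal/mol in electronic energy above the reactant at its lowest located minimum at M06-2X/6-31G(d)//B3LYP-D3(BJ)/def2-SVP in the gas phase. Set against B3LYP-D3(BJ)/def2-SVP, M06-2X/6-31G(d)//B3LYP-D3(BJ)/def2-SVP raises the barrier, counted from the reactant at its lowest located minimum, by 5.3 kcal/mol; both barriers are in electronic energy in the gas phase. The two minima here stand apart by a reaction energy that comes to 12.8 kcal/mol in electronic energy between the reactant and the product, each at its lowest located minimum at M06-2X/6-31G(d)//B3LYP-D3(BJ)/def2-SVP in the gas phase.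

Two levels remain, ωB97X-D/def2-TZVP and ωB97M-V/def2-TZVP, which share one basis set. The first of them has a barrier of 28.7 kcal/mol in electronic energy above the reactant at its lowest located minimum at ωB97X-D/def2-TZVP//B3LYP-D3(BJ)/def2-SVP in the gas phase. Set against B3LYP-D3(BJ)/def2-SVP, ωB97X-D/def2-TZVP//B3LYP-D3(BJ)/def2-SVP raises the barrier, counted from the reactant at its lowest located minimum, by 2.2 kcal/mol; both barriers are in electronic energy in the gas phase. Its value for the two ends of the step is a reaction energy that comes to 9.6 kcal/mol in electronic energy between the reactant and the product, each at its lowest located minimum at ωB97X-D/def2-TZVP//B3LYP-D3(BJ)/def2-SVP in the gas phase. The second has a barrier of 29.2 kcal/mol in electronic energy above the reactant at its lowest located minimum at ωB97M-V/def2-TZVP//B3LYP-D3(BJ)/def2-SVP in the gas phase. Set against B3LYP-D3(BJ)/def2-SVP, ωB97M-V/def2-TZVP//B3LYP-D3(BJ)/def2-SVP raises the barrier, counted from the reactant at its lowest located minimum, by 2.7 kcal/mol; both barriers are in electronic energy in the gas phase. The answer closes with a reaction energy that comes to 9.1 kcal/mol in electronic energy between the reactant and the product, each at its lowest located minimum at ωB97M-V/def2-TZVP//B3LYP-D3(BJ)/def2-SVP in the gas phase.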